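Here is the step as drawn: `C1(N(C)C)CCN(Cc2ccc(cc2)-c2c(onc2-c2cc(C(C)C)c([c:9]c2OC[CH:3]=[CH2:2])O)NC(C2CC2)=O)CC1>>n1c(-c2c3OC[CH:3][CH2:2][c:9]3c(O)c(c2)C(C)C)c(c(NC(C2CC2)=O)o1)-c1ccc(CN2CCC(N(C)C)CC2)cc1`. C9 is a carbon of the benzene ring and carries the unpaired electron. One of its ring neighbours bears the hydroxyl group, and the isopropyl group stands on the next ring carbon along. The other ring neighbour of C9 bears the allyl ether oxygen, and the ring carbon beyond that one carries the isoxazole ring with the rest of the molecule. From the ether oxygen the chain runs through a methylene group to C3, which holds one hydrogen and is double-bonded to C2, the terminal carbon with two hydrogens.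

What happens here is an attack of an aryl radical on an allyl group that closes a six-membered ring. C2-C9 forms, and C2-C3 drops to a single bond. No bond breaks as drawn. The new ring holds C9, C2, C3, the methylene carbon, the ether oxygen and the ring carbon bearing that oxygen, and in the product the unpaired electron stands on C3.

How close are C2 and C9 at the saddle point, and how much has the double bond stretched there? The double bond in the reactant shows C2-C3 measuring 1.32 Å at the reactant end of the path. Next to that stand C2-C9 measuring 2.32 Å in the transition structure and C2-C3 measuring 1.35 Å at the saddle. The closed ring has C2-C9 of length 1.51 Å at the end of the path and C2-C3 measuring 1.48 Å in the path's last minimum.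

How high is the climb, and where does the step land? Coordinates and energies stem from OrbMol v2, which is a neural network potential. For the energies, the measure is gas-phase electronic energy, from the reactant-side minimum. The ring closure has a barrier that comes to 5.8 kcal/mol. Its balance comes out as a reaction energy of -39.1 kcal/mol from the first minimum to the last. The path began from one initial conformer. The potential imitates ωB97M-V/def2-TZVPD.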